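The trimethylsiloxy member is drawn as `C[Si](C)(C)O[C@H:8]([O:1][CH:3]=[CH2:4])[CH:7]=[CH2:6]>>C[Si](C)(C)O/[CH:8]=[CH:7]/[CH2:6][CH2:4][CH:3]=[O:1]`, and the methoxymethyl member as `COC[C@H:8]([O:1][CH:3]=[CH2:4])[CH:7]=[CH2:6]>>COC/[CH:8]=[CH:7]/[CH2:6][CH2:4][CH:3]=[O:1]`.

Read from left to right, both reactions drawn here are of one class: each is a Claisen-type [3,3]-sigmatropic rearrangement of an allyl vinyl or allyl aryl ether, sulfide or amine.

Both reactions share one reacting framework. In the trimethylsiloxy member and in the methoxymethyl member alike, the reactant is an allyl vinyl ether: O1 links the vinyl unit C3 and C4 to C8, and C8 also carries one hydrogen and the vinyl unit C7 and C6. The atoms C4, C3, O1, C8, C7 and C6 form an open chain of six, with a double bond at each end. In each reaction the new bond C4-C6 forms between the two chain ends, and O1-C8 breaks. C3-O1 rises to a double bond and C8-C7 rises to a double bond, while C4-C3 drops to a single bond and C7-C6 drops to a single bond. The one group that is changed stands directly on C8, a reacting atom at which a bond breaks. In the trimethylsiloxy member that group is joined to C8 through its oxygen, which bears a silicon with three methyl groups; in the methoxymethyl member it is joined through a methylene carbon, which bears the methoxy oxygen. Each product is an open-chain aldehyde with C3 as its carbonyl carbon, and the changed group remains on C8, now an alkene carbon.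

The numbers compared are electronic energies in the gas phase; the energies at both levels rest on the geometries optimised at B3LYP-D3(BJ)/def2-SVP; a barrier means, for both members, the height above the reactant at its lowest located minimum; at 1.0 kcal/mol or less a gap counts as too close to call.

For the trimethylsiloxy member the barrier at B3LYP/def2-SVP is 22.9 kcal/mol, for the methoxymethyl member it is 28.6 kcal/mol; the gap is 5.7 kcal/mol, and the lower barrier is the trimethylsiloxy member's.

The barriers at B3LYP-D3(BJ)/def2-SVP are 21.2 kcal/mol for the trimethylsiloxy member and 26.2 kcal/mol for the methoxymethyl member; the gap is 5.0 kcal/mol, and the lower barrier is the trimethylsiloxy member's.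

Between B3LYP/def2-SVP and B3LYP-D3(BJ)/def2-SVP the two barriers move by -1.7 kcal/mol (the trimethylsiloxy member) and -2.4 kcal/mol (the methoxymethyl member); the methoxymethyl member's barrier less the trimethylsiloxy member's makes a gap of +5.7 kcal/mol before the change and of +5.0 kcal/mol after, a move of 0.7 kcal/mol.

Over 1,500 counted pairs, made of 1,538 reactions of this class, 3.3 kcal/mol is the median size of a barrier's move and 0.5 kcal/mol that of a gap's; eight of ten gaps move by 1.0 kcal/mol or less; among the 877 pairs with a called gap at B3LYP/def2-SVP the order is the same at B3LYP-D3(BJ)/def2-SVP for 732, the other way round for none and too close to call for 145; this pair is among those counted.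

Where a further pair of the class comes in, what the gap is at B3LYP/def2-SVP serves as the estimate at B3LYP-D3(BJ)/def2-SVP, and eight of ten stay within 1.0 kcal/mol of that; the barriers themselves move at least twice as far: 3.3 kcal/mol in the median against 0.5 kcal/mol; these numbers are on the change of level alone, not on how true either level is.

Worked on this pair: a move of 0.7 kcal/mol, within the allowance of 1.0 kcal/mol; the pair's order holds: the trimethylsiloxy member has the lower barrier at B3LYP/def2-SVP and at B3LYP-D3(BJ)/def2-SVP.

How often such an estimate holds was counted on some computed cases of the class; for further cases it may hold less often.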